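Begin with what is actually drawn: `CC/[CH:5]=[CH:6]/[CH:9]=[CH2:3].FC[CH:7]=[O:1]>>CC[C@@H:5]1[CH:6]=[CH:9][CH2:3][O:1][C@@H:7]1CF`. C5 carries an ethyl group, C3 is a bare methylene end, C7 carries a fluoromethyl group, and O1 is the carbonyl oxygen on C7. As drawn, from left to right, this step is a hetero-Diels-Alder reaction of a diene with a heterodienophile. Two bonds form, C5-C7 and C3-O1, and they close a six-membered ring. C6-C9 rises to a double bond, while C5-C6, C9-C3 and C7-O1 drop to single bonds.

How hard should this be? The forecaster reasoned that a carbonyl with no Lewis acid beside it would be a poor partner for this diene. It thought the fluoromethyl group would give the carbonyl some help. The ethyl group on C5 was thought to hinder the forming C5-C7 bond. The forecaster concluded that the climb would exceed that of a comparable all-carbon addition.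

What of the whole step? The forecaster reasoned that the strong carbonyl pi bond would make the addition less favourable than an all-carbon one. It expected the ring to be clearly favoured in electronic energy all the same.

A barrier means nothing until its terms are fixed: energies are given in electronic energy at ωB97M-V/def2-TZVP//B3LYP-D3(BJ)/def2-SVP in the gas phase and a barrier is counted from the separated molecules, unless something else is named. On those terms the calculation finds a barrier of 23.0 kcal/mol above the separated molecules, in electronic energy at ωB97M-V/def2-TZVP//B3LYP-D3(BJ)/def2-SVP in the gas phase. As for the climb, the blind forecast of 27.0 kcal/mol for the barrier in electronic energy above the separated molecules at ωB97M-V/def2-TZVP//B3LYP-D3(BJ)/def2-SVP in the gas phase turned out 4.0 kcal/mol too high.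

But is bare electronic energy the right quantity? Zero-point energy comes next and yields a barrier of 25.6 kcal/mol above the separated molecules, in electronic energy with zero-point energy at ωB97M-V/def2-TZVP//B3LYP-D3(BJ)/def2-SVP in the gas phase. The enthalpy of activation is the enthalpy difference between the transition state and the starting point, with zero-point and thermal energy included. Its value is a barrier of 24.4 kcal/mol above the separated molecules, in enthalpy at ωB97M-V/def2-TZVP//B3LYP-D3(BJ)/def2-SVP in the gas phase.

What does free energy say? The harmonic treatment gives a barrier of 39.2 kcal/mol above the separated molecules, in free energy (harmonic, 1 atm) at ωB97M-V/def2-TZVP//B3LYP-D3(BJ)/def2-SVP in the gas phase. Treating the low modes separately brings a barrier of 39.5 kcal/mol above the separated molecules, in free energy (low modes after Grimme, 1 atm) at ωB97M-V/def2-TZVP//B3LYP-D3(BJ)/def2-SVP in the gas phase. Does the standard state matter? The harmonic figure then reads as a barrier of 37.3 kcal/mol above the separated molecules, in free energy (harmonic, 1 M) at ωB97M-V/def2-TZVP//B3LYP-D3(BJ)/def2-SVP in the gas phase. With the low modes treated separately as well, the answer is a barrier of 37.6 kcal/mol above the separated molecules, in free energy (low modes after Grimme, 1 M) at ωB97M-V/def2-TZVP//B3LYP-D3(BJ)/def2-SVP in the gas phase.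

One question remains: where does the count start? The calculation has a barrier of 25.1 kcal/mol above the complex of the two partners, in electronic energy at ωB97M-V/def2-TZVP//B3LYP-D3(BJ)/def2-SVP in the gas phase. Beside that number stands a barrier of 29.3 kcal/mol above the complex of the two partners, in free energy (low modes after Grimme, 1 M) at ωB97M-V/def2-TZVP//B3LYP-D3(BJ)/def2-SVP in the gas phase.

How far apart do the two zeros lie? Counted from the complex of the two partners the barrier in electronic energy at B3LYP-D3(BJ)/def2-SVP in the gas phase is 3.9 kcal/mol higher than counted from the separated molecules. Keep basis-set superposition in mind: with a double-zeta basis, partners that sit close use each other's basis functions, so the complex and the saddle point both come out a few kcal/mol too low relative to the separated molecules.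

Where does the step lead? The two sides show a reaction energy of -28.1 kcal/mol between the separate, relaxed molecules of the two sides, in electronic energy at ωB97M-V/def2-TZVP//B3LYP-D3(BJ)/def2-SVP in the gas phase. The path has a reaction energy of -23.2 kcal/mol between the minima at the two ends of the path, in electronic energy at ωB97M-V/def2-TZVP//B3LYP-D3(BJ)/def2-SVP in the gas phase. The same path carries a reaction energy of -21.6 kcal/mol between the minima at the two ends of the path, in electronic energy at B3LYP-D3(BJ)/def2-SVP in the gas phase. The blind forecast of -15.0 kcal/mol for the reaction energy in electronic energy between the separate, relaxed molecules of the two sides at ωB97M-V/def2-TZVP//B3LYP-D3(BJ)/def2-SVP in the gas phase turned out 13.1 kcal/mol too high.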